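`[Rh+2:3]<-1<-2<-3<-4([O:6]C(C(C)(C)C)=[O:4])(<-[n:5]5c6N(S(N=C(N)c6ncc5-c5ccc(c[cH:1]5)C)(=O)=O)C)<-[c]5([c]1([c-]4([c]2(C)[c]53C)C)C)C`

The fused heterocycle, with its sulfonyl group, its amino carbon and the methyl on its ring nitrogen, passes through this step untouched, and N5 stays on Rh3 from start to end. The aryl group on the carbon beside N5 also keeps its methyl. The step is drawn here: `[Rh+2:3]<-1<-2<-3<-4([O:6]C(C(C)(C)C)=[O:4])(<-[n:5]5c6N(S(N=C(N)c6ncc5-c5ccc(c[cH:1]5)C)(=O)=O)C)<-[c]5([c]1([c-]4([c]2(C)[c]53C)C)C)C>>[Rh+2:3]<-1<-2<-3<-4<-5([c:1]6cc(C)ccc6-c6cnc7C(N)=NS(=O)(=O)N(C)c7[n:5]16)(<-[c-]1(C)[c]5(C)[c]2(C)[c]4([c]31C)C)<-[O:6]=C(C(C)(C)C)[OH:4]` The step is a metalation of an aromatic carbon by rhodium, with the proton passed to a bound carboxylate. In the drawing Rh3-C1 and H1-O4 form while C1-H1 breaks. Behind the structures and energies stands OrbMol v2, which is a neural network potential. At the start Rh3 holds pentamethylcyclopentadienyl and pivalate. O4 stands free of the metal at the start, on the carboxyl carbon that also carries O6. At the end a new ring runs through Rh3, N5 and C1, and the acid stays on the metal through O6. The whole carries one positive charge in all, with no counterion.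

The forecaster saw the kind of step, the drawing and a short note on the start, and no number. It took the metal for a cation held by the methyl-bearing carbon ring, N5 and O6, with O4 free, basic and already placed to reach H1, and it reckoned that the aryl group had to turn towards the plane of the heterocycle to bring C1 under the metal. It judged the electron-poor heterocycle a weak donor, which kept the metal electrophilic, helped C1 attack and acidified H1. Against that it weighed the methyl on the ring nitrogen beside N5, pressing on the carbon ring and the pivalate, the cost of flattening the biaryl, and the bare cation with nothing around it, and it settled on a moderate barrier for a concerted step. It pictured a fairly central saddle point, with the metal-carbon bond largely formed and the proton about midway to O4. For the end it set a strong metal-aryl bond and a chelate against the loss of the anionic oxygen donor, which left pivalic acid weakly held through its carbonyl oxygen, and it judged the step about level in energy, a touch uphill.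

At the start Rh3-C1 is 3.25 Å, at the saddle point 2.23 Å, at the end 2.03 Å. The guess for Rh3-C1 at the saddle, 2.20 Å, proved 0.03 Å too short. At the start C1-H1 is 1.08 Å, at the transition state 1.32 Å. On C1-H1 at the transition state the forecaster said 1.33 Å, which is 0.01 Å too long. At the saddle point H1-O4 is 1.32 Å, at the end 0.98 Å. For the transfer itself, at the transition state the angle C1-H1-O4 comes to 164°. The carboxylate stays attached throughout: Rh3-O6 is 2.11 Å at the saddle, against 2.02 Å at the start and 2.18 Å at the end. Within the new ring, at the saddle point the angle N5-Rh3-C1 is 77°, at the end 78°. OrbMol v2 aims to copy ωB97M-V/def2-TZVPD; a small network trained at that level on similar steps corrected the electronic energies. Zero-point energy is missing from the electronic energies, while a hydrogen moves in this step. Barriers start from the first minimum, as gas-phase electronic energy. The calculation gives an 8.7 kcal/mol barrier. A single initial conformer underlies the barrier. The guess for the barrier, 18.0 kcal/mol, turned out 9.3 kcal/mol too high. Opening the carboxylate chelate comes before this step and is not in the barrier. The end lies 7.5 kcal/mol below the start, and this step carries a return barrier of 16.2 kcal/mol. On end minus start the forecaster gave 2.0 kcal/mol, which is 9.5 kcal/mol too high. The other steps of the cycle were not computed.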